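Start with what sits at the reacting atoms, straight from the drawing: `COC(=O)[N-:1][N+:7](C)=[CH2:5].FC(F)(F)[C:6]#[CH:4]>>COC(=O)[N:1]1[N:7](C)[CH2:5][CH:4]=[C:6]1C(F)(F)F`. N1 carries a methoxycarbonyl group and the formal negative charge. N7 carries a methyl group and the formal positive charge, and its double bond runs to C5, a methylene end with two hydrogens. In the alkyne, C6 bears the trifluoromethyl group and C4 bears a single hydrogen.

The step drawn here, read from left to right, is a 1,3-dipolar cycloaddition of an azomethine imine to an alkyne.

The left side holds two separate molecules, the azomethine imine and the alkyne. The right side holds one uncharged molecule, whose five-membered ring contains two nitrogens and three carbons. In the three-atom unit N1, N7, C5, the two ends N1 and C5 take new bonds and the middle atom N7 takes none. The alkyne supplies C4 and C6, one carbon to each end. Two bonds are new on the product side: C5-C4 and N1-C6. The pairing, as drawn, puts N1 with its ester group on C6, the carbon with the trifluoromethyl group, and the methylene carbon C5 on C4, the carbon with the hydrogen. No bond breaks outright. C5-N7 drops to a single bond, and C4-C6, triple on the left, is a double bond on the right, the one double bond of the ring. The formal charges on N1 and N7 are gone on the right.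

A single level serves throughout, B3LYP-D3(BJ)/def2-SVP in the gas phase, for geometries and harmonic frequencies too; throughout this class two molecules become one; both reaction energies are taken between the separate, relaxed molecules of the two sides, the reactant side's energy being taken off the product side's; 298.15 K, every species an ideal gas at 1 atm. The correction of this step is +17.4 kcal/mol: its reaction energy is -70.4 kcal/mol in electronic energy and -53.0 kcal/mol in free energy. Two molecules end as one, so free motion has turned into vibration: the entropy term alone comes to +14.1 kcal/mol; zero-point energy and thermal enthalpy make up the other +3.3 kcal/mol of the correction. Whatever the class, over 22,021 computed steps in which two molecules become one, the largest with 28 non-hydrogen atoms, the median of the corrections is +18.1 kcal/mol and four in five fall between +16.1 kcal/mol and +19.7 kcal/mol; where no class is known, add 18.1 kcal/mol to the electronic reaction energy and keep a margin of 2.0 kcal/mol. The margin is too narrow for some kinds of joining, though, whose correction is only about 15 kcal/mol. In this one class 137 steps are counted: median correction +18.1 kcal/mol, four fifths of them between +16.6 kcal/mol and +19.4 kcal/mol; this step's own correction lies inside that range. On a further step of the class the estimate of the reaction energy in free energy is its electronic reaction energy plus 18.1 kcal/mol, give or take 1.5 kcal/mol, as far as that range reaches from the median; it is the correction's spread that the margin measures: how accurate the reaction energy is at this level is another matter. On this step the coarser rule gives -52.3 kcal/mol against -53.0 kcal/mol computed: 0.7 kcal/mol apart, inside the coarser rule's margin of 2.0 kcal/mol. By the class's median, -70.4 kcal/mol plus 18.1 kcal/mol, the estimate for this step is -52.3 kcal/mol: a gap of 0.7 kcal/mol to the computed -53.0 kcal/mol, inside the class's margin of 1.5 kcal/mol; of the two rules neither lands nearer.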